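`O=[c:4]1[o:5][n:1][c:8](-[c:6]2cccnc2)[o:3]1`

C8 carries a pyridine ring through C6, a carbon one atom removed from the pyridine nitrogen, and C4 carries an exocyclic carbonyl oxygen: `O=[c:4]1[o:5][n:1][c:8](-[c:6]2cccnc2)[o:3]1>>O=[C:4]=[O:5].c1cnc[c:6]([N:1]=[C:8]=[O:3])c1`. The step drawn here, read from left to right, is a loss of carbon dioxide from a dioxazolone to an isocyanate (the Lossen type). The reactant `O=[c:4]1[o:5][n:1][c:8](-[c:6]2cccnc2)[o:3]1` has a five-membered ring, which reads C4, O5, N1, C8, O3 and back to C4. C4 bears three oxygens: O5 and O3 in the ring, and the carbonyl oxygen outside it. O5 links C4 to N1, and O3 links C4 to C8. N1 has only its two ring neighbours, O5 and C8, and no substituent. C8 has three neighbours: N1, O3 and C6. No atom of the five-membered ring bears a hydrogen; the four hydrogens of the molecule all sit on the pyridine ring. Three bonds break: N1-O5, C4-O3 and C6-C8. One bond forms: C6-N1. The two ring bonds that break are the two that tie the C4 unit to the rest of the ring, one at O5 and one at O3, and the five-membered ring is open once both are gone. C6 exchanges a carbon neighbour, C8, for a nitrogen neighbour, N1. Apart from C6, no atom of the pyridine ring has a bond that changes. The products are `O=[C:4]=[O:5]` and `[O:3]=[C:8]=[N:1][c:6]1cccnc1`. In carbon dioxide, O5-C4 rises to a double bond, and C4 bears O5 and the former carbonyl oxygen. In the isocyanate, C8-O3 rises to a double bond, C8 bears double bonds to N1 and O3 and has no substituent, O3 is terminal, and N1 bears the pyridine ring through C6. Counted from the reactant at its lowest located minimum; in this class one molecule passes through the saddle point; all at B3LYP-D3(BJ)/def2-SVP in the gas phase, the geometries and harmonic frequencies too. Added here is the change in zero-point energy, the energy that a molecule's vibrations keep even at absolute zero. 42.2 kcal/mol in electronic energy, 39.0 kcal/mol with zero-point energy: a correction of -3.2 kcal/mol. Over 233 counted reactions of the class: a median of -3.2 kcal/mol, -3.3 kcal/mol to -3.0 kcal/mol for four in five. For a further reaction of the class: its electronic barrier less 3.2 kcal/mol, margin 0.2 kcal/mol: enough in at least four of five counted reactions. For this reaction the median correction gives 39.0 kcal/mol, the computed barrier 39.0 kcal/mol: a gap of 0.0 kcal/mol, inside the margin.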